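`C[O:7][CH2:8][C@H:3]1[CH2:9][C@H:1]1O`

The substrate is a three-membered carbon ring of C1, C3 and C9, with a substituent on two of its corners. C1 bears a hydroxyl group. C3 bears the arm C8, a methylene carbon joined to the methoxy oxygen O7. C9 is the ring methylene, and H9 is one of its two hydrogens. The reaction as drawn is `C[O:7][CH2:8][C@H:3]1[CH2:9][C@H:1]1O>>C[OH:7].O/[CH:1]=[CH:9]/[CH:3]=[CH2:8]`. The hydrogen H9 passes from C9 to O7, so O7-H9 forms and C9-H9 breaks. C3-C1 breaks and O7-C8 breaks, which leaves methanol and a diene bearing the hydroxyl group. C9-C1 rises to a double bond, and C8-C3 rises to a double bond. The reacting atoms form a ring of six atoms at the transition state.

Throughout this discussion, the charges are IAO charges and the bond orders are of Wiberg's kind, in the IAO basis.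

From the structures one would expect the methoxy oxygen to be a poor leaving group from a saturated carbon. The forecaster expected O7-C8 to give way in a later phase once C9-H9 and C3-C1 had loosened. The hydrogen H9 should stand between C9 and O7 at the transition state, with C9-H9 clearly further gone than O7-H9. The forecaster concluded that the path would run in two stages through one saddle point. The forecaster expected a central transition state because bond breaking and forming would be comparably advanced. The forecaster judged that breaking a carbon-carbon bond and an ether carbon-oxygen bond in one event would be costly even with the ring opening.

For the energies that now enter, the level is B3LYP-D3(BJ)/def2-SVP in the gas phase and the energies are given in electronic energy, unless something else is named; a barrier is counted from the minimum at the reactant end of the path. Following the reaction from the reactant end, the bonds to watch are those around H9, and at 26% of the stretch of the path in which the bonds change the electronic energy at B3LYP-D3(BJ)/def2-SVP in the gas phase is 90.1 kcal/mol above the minimum at the reactant end of the path, with O7-H9 at 1.50 Å (bond order 0.19), C9-H9 at 1.19 Å (0.72), C3-C1 at 1.55 Å (0.86), O7-C8 at 1.92 Å (0.57).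

Where does the transition state lie? The transition state lies at 31% of the stretch of the path in which the bonds change.

How high is that saddle point? The calculation gives a 99.1 kcal/mol barrier in electronic energy above the minimum at the reactant end of the path at ωB97M-V/def2-TZVP//B3LYP-D3(BJ)/def2-SVP in the gas phase. The path's own barrier is a 96.4 kcal/mol barrier in electronic energy above the minimum at the reactant end of the path at B3LYP-D3(BJ)/def2-SVP in the gas phase. The blind forecast of 44.0 kcal/mol for the barrier in electronic energy above the minimum at the reactant end of the path at B3LYP-D3(BJ)/def2-SVP in the gas phase came out 52.4 kcal/mol too low. On the position of the saddle point, the blind forecast that the transition state would be central holds: judged by how far the bond changes have come at the transition state, 42% on average (under 40% early, over 60% late), the transition state is central; the per cent of the stretch says where it lies on the way, which is another measure.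

Do the bonds change together or one after the other? Along the path C9-H9 changes before C3-C1. For the ether bond, along the path O7-C8 changes before C3-C1. O7-C8 reaches half of its change at 29% of the stretch of the path in which the bonds change, and C3-C1 reaches half of its change at 73% of that stretch. The forecast that O7-C8 would give way after C3-C1 had loosened does not hold. As to the hydrogen transfer, the blind forecast that C9-H9 would change before O7-H9 along the path does not hold: along the path C9-H9 and O7-H9 change together. The forecast that the path would run in two stages does not hold: the path has a single stage.

Turning to the ring bond C3-C1 and the ether bond O7-C8, at 99% of the stretch of the path in which the bonds change the electronic energy at B3LYP-D3(BJ)/def2-SVP in the gas phase is 55.7 kcal/mol above the minimum at the reactant end of the path, with O7-H9 at 0.96 Å (bond order 0.84), C9-H9 at 2.17 Å (0.02), C3-C1 at 2.04 Å (0.17), O7-C8 at 2.76 Å (0.00).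

The point at 99% of that stretch is not the path's end: its energy stands 56.9 kcal/mol above the minimum at the product end of the path. The step has a -1.2 kcal/mol reaction energy in electronic energy between the minima at the two ends of the path at B3LYP-D3(BJ)/def2-SVP in the gas phase.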